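`C[CH:5](C)[C:6](C)(C)[N+:2](C)(C)[O-:3]`

I start with the drawing. C6 carries two methyl groups and the positively charged nitrogen N2. N2 carries two methyl groups of its own and the negatively charged oxygen O3. Next door, C5 carries two methyl groups and the hydrogen H5. That puts O3 and H5 at the two ends of one short chain: O3, N2, C6, C5, H5.

Now the bonds. H5-O3 forms. H5-C5 breaks. C6-N2 breaks. C5-C6 rises to a double bond. The products are `C[C:5](C)=[C:6](C)C` and `C[N:2](C)[OH:3]`. I count one bond formed and two broken, and I move on.

What should these structures lead one to expect? The forecaster pictured O3 as an internal base taking H5. It reasoned that all these changes would happen in one concerted step. It reasoned that positive character would develop on C6 during the cleavage of C6-N2. It argued that the two methyl groups on C6 would stabilise that charge. A tetrasubstituted double bond should stabilise the transition state as well. Both effects should lower the barrier. The forecaster pictured C6-N2 as strongly stretched at the transition state. H5 should sit between C5 and O3, nearer to C5. It concluded that C6-N2 would be further along than H5-O3.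

I go to the transition state now. The optimised structure has lengths of 1.35 Å for H5-O3 and 1.26 Å for H5-C5 and 2.23 Å for C6-N2 at the transition state. I check the starting point: the reactant has H5-C5 measuring 1.10 Å at the reactant end of the path and C6-N2 measuring 1.61 Å. The product has H5-O3 measuring 0.97 Å at the product end of the path. The blind forecast of 1.35 Å for H5-O3 at the transition state came out exactly right, which counts as a hit. The forecast of 2.15 Å for C6-N2 came out 0.08 Å too short, which counts as a hit.

Lengths give me positions. How far has each bond come? For that I need bond orders. Bond orders are Wiberg bond orders in the IAO basis and charges are IAO charges, at B3LYP-D3(BJ)/def2-SVP. The migrating hydrogen comes first: the calculation has H5-C5 with a bond order of 0.54 at the transition state and H5-O3 with a bond order of 0.34. H5-O3 has covered 40% of the way to its product bond order. H5-C5 has covered 41% of the way to its product bond order. At the transition state, H5-C5 and H5-O3 are about equally far along.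

Next I take the bond to nitrogen. I find C6-N2 with a bond order of 0.34 at the transition state. C6-N2 has covered 59% of the way to its product bond order. The blind forecast that C6-N2 would be further along than H5-O3 at the transition state has the numbers leaning in its favour: they put C6-N2 ahead, though not by enough on every measure for a firm call.

Where on the path am I? The three forming and breaking bonds have made 47% of their change in bond order on average at the transition state, and this is a central transition state.

Now the energy, and I commit to one convention for it. The level is ωB97M-V/def2-TZVP//B3LYP-D3(BJ)/def2-SVP in the gas phase and the energies are given in electronic energy, unless something else is named; a barrier is counted from the minimum at the reactant end of the path. How high is the climb? The calculation gives a 24.2 kcal/mol barrier in electronic energy above the minimum at the reactant end of the path at ωB97M-V/def2-TZVP//B3LYP-D3(BJ)/def2-SVP in the gas phase. The blind forecast of 23.0 kcal/mol for the barrier in electronic energy above the minimum at the reactant end of the path at ωB97M-V/def2-TZVP//B3LYP-D3(BJ)/def2-SVP in the gas phase came out 1.2 kcal/mol too low, which counts as a hit.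

Where does the step end? It ends with a -7.8 kcal/mol reaction energy in electronic energy between the minima at the two ends of the path at ωB97M-V/def2-TZVP//B3LYP-D3(BJ)/def2-SVP in the gas phase.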